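Note to self: groups on the reacting atoms, read off the drawing `CO[C:6]([CH:2]=[CH2:5])=[CH2:8].FC[CH:9]=[O:3]>>CO[C:6]1=[CH:2][CH2:5][C@H:9](CF)[O:3][CH2:8]1`. The methoxy group sits on C6, the inner diene carbon bonded to C2 and C8. C5 and C8 are the two methylene ends, carrying only hydrogen. C9 is the aldehyde carbon: it carries one hydrogen and the fluoromethyl group, and O3 is double-bonded to it.

Two bonds form, C5-C9 and C8-O3. C5-C2 drops to a single bond, C6-C8 drops to a single bond, C9-O3 drops to a single bond, and C2-C6 rises to a double bond. The product is a six-membered ring holding O3, with the methoxy group on C6 and the fluoromethyl group on C9.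

The step drawn here, read from left to right, is a hetero-Diels-Alder reaction of a diene with a heterodienophile.

At the saddle point the reacting atoms form a ring of six atoms, and the shape is endo. That saddle point and the minima on both sides were optimised at B3LYP-D3(BJ)/def2-SVP in the gas phase. Every other level below is a single point on those structures.

Open for me: how high is the barrier, how far does the number differ from level to level, and what is the reaction energy at each level?

What follows is electronic energy at B3LYP-D3(BJ)/def2-SVP in the gas phase, with each barrier counted from the separated molecules, wherever nothing else is named. The calculation assigns the step a barrier of 20.5 kcal/mol in electronic energy above the separated molecules at B3LYP-D3(BJ)/def2-SVP in the gas phase. Between its two ends lies a reaction energy of -30.0 kcal/mol in electronic energy between the separate, relaxed molecules of the two sides at B3LYP-D3(BJ)/def2-SVP in the gas phase. That pair is the reference for each shift below.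

Two other levels keep the basis set of the optimisation, so those come next. The first of them gives the saddle point a barrier of 27.3 kcal/mol in electronic energy above the separated molecules at B3LYP/def2-SVP//B3LYP-D3(BJ)/def2-SVP in the gas phase. For the two ends it has a reaction energy of -24.7 kcal/mol in electronic energy between the separate, relaxed molecules of the two sides at B3LYP/def2-SVP//B3LYP-D3(BJ)/def2-SVP in the gas phase. In electronic energy in the gas phase, the change from B3LYP-D3(BJ)/def2-SVP to B3LYP/def2-SVP//B3LYP-D3(BJ)/def2-SVP raises the barrier, counted from the separated molecules, by 6.8 kcal/mol.

The second of the pair assigns the step a barrier of 18.5 kcal/mol in electronic energy above the separated molecules at PBE0-D3(BJ)/def2-SVP//B3LYP-D3(BJ)/def2-SVP in the gas phase. Its two ends are separated by a reaction energy of -38.5 kcal/mol in electronic energy between the separate, relaxed molecules of the two sides at PBE0-D3(BJ)/def2-SVP//B3LYP-D3(BJ)/def2-SVP in the gas phase. In electronic energy in the gas phase, the change from B3LYP-D3(BJ)/def2-SVP to PBE0-D3(BJ)/def2-SVP//B3LYP-D3(BJ)/def2-SVP lowers the barrier, counted from the separated molecules, by 2.0 kcal/mol.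

Two levels remain, sharing one functional and differing in basis set. One of them gives the saddle point a barrier of 26.1 kcal/mol in electronic energy above the separated molecules at ωB97X-D/6-311+G(d,p)//B3LYP-D3(BJ)/def2-SVP in the gas phase. Its two ends are separated by a reaction energy of -29.1 kcal/mol in electronic energy between the separate, relaxed molecules of the two sides at ωB97X-D/6-311+G(d,p)//B3LYP-D3(BJ)/def2-SVP in the gas phase. In electronic energy in the gas phase, the change from B3LYP-D3(BJ)/def2-SVP to ωB97X-D/6-311+G(d,p)//B3LYP-D3(BJ)/def2-SVP raises the barrier, counted from the separated molecules, by 5.6 kcal/mol.

The last basis set on my list gives the step a barrier of 27.8 kcal/mol in electronic energy above the separated molecules at ωB97X-D/def2-TZVP//B3LYP-D3(BJ)/def2-SVP in the gas phase. For the two ends it has a reaction energy of -28.3 kcal/mol in electronic energy between the separate, relaxed molecules of the two sides at ωB97X-D/def2-TZVP//B3LYP-D3(BJ)/def2-SVP in the gas phase. In electronic energy in the gas phase, the change from B3LYP-D3(BJ)/def2-SVP to ωB97X-D/def2-TZVP//B3LYP-D3(BJ)/def2-SVP raises the barrier, counted from the separated molecules, by 7.3 kcal/mol.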